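The case is a five-membered ring, `CO[c:1]1[nH]c[n:8][cH:5]1`, and the groups around its reacting atoms can be read from the drawing. C1 carries the methoxy group and is bonded within the ring to the nitrogen that bears a hydrogen and to C5. C5 carries a hydrogen and is bonded to C1 and to N8. N8 has no hydrogen and is joined through the remaining ring carbon to the nitrogen that bears a hydrogen. The product, `C[O+]=[C-:1]NC=[N+:8]=[CH-:5]`, is an open chain. C1-C5 breaks, and with it the ring is lost. In the drawing of the product C1 holds a negative formal charge beside a positively charged methoxy oxygen, and C5 holds a negative formal charge beside a positively charged N8. The whole change is `CO[c:1]1[nH]c[n:8][cH:5]1>>C[O+]=[C-:1]NC=[N+:8]=[CH-:5]`. At the saddle point the reacting atoms form a ring of five atoms.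

The saddle point and the minima on both sides of it were optimised at B3LYP-D3(BJ)/def2-SVP, and each of the other levels enters as a single point on those geometries. Two questions are open. How high is the barrier to opening this ring, and where does the open chain lie against the ring? How much do these numbers move when the level is changed?

A convention comes before the numbers: unless something else is named, an energy here is an electronic energy at B3LYP-D3(BJ)/def2-SVP in the gas phase, and a barrier is counted from the minimum at the reactant end of the path. For the opening of the ring the calculation gives a barrier of 89.0 kcal/mol in electronic energy above the minimum at the reactant end of the path at B3LYP-D3(BJ)/def2-SVP in the gas phase. For the open chain it gives a reaction energy of 86.3 kcal/mol in electronic energy between the minima at the two ends of the path at B3LYP-D3(BJ)/def2-SVP in the gas phase.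

The same functional stripped of its dispersion term comes next, and the calculation gives a barrier of 88.2 kcal/mol in electronic energy above the minimum at the reactant end of the path at B3LYP/def2-SVP//B3LYP-D3(BJ)/def2-SVP in the gas phase. On the part of that term, at B3LYP-D3(BJ)/def2-SVP, in electronic energy, the D3(BJ) dispersion term moves the barrier, counted from the minimum at the reactant end of the path, by 0.8 kcal/mol, which counts as about the same. The reaction energy is then found as a reaction energy of 84.9 kcal/mol in electronic energy between the minima at the two ends of the path at B3LYP/def2-SVP//B3LYP-D3(BJ)/def2-SVP in the gas phase.

The second functional brings its own basis set, and the calculation gives a barrier of 93.6 kcal/mol in electronic energy above the minimum at the reactant end of the path at M06-2X/def2-TZVP//B3LYP-D3(BJ)/def2-SVP in the gas phase. Against the level of the geometry, going from B3LYP-D3(BJ)/def2-SVP to M06-2X/def2-TZVP//B3LYP-D3(BJ)/def2-SVP, in electronic energy in the gas phase, raises the barrier, counted from the minimum at the reactant end of the path, by 4.6 kcal/mol. For the open chain the calculation gives a reaction energy of 90.6 kcal/mol in electronic energy between the minima at the two ends of the path at M06-2X/def2-TZVP//B3LYP-D3(BJ)/def2-SVP in the gas phase.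

For the third functional the calculation gives a barrier of 92.0 kcal/mol in electronic energy above the minimum at the reactant end of the path at ωB97M-V/def2-TZVP//B3LYP-D3(BJ)/def2-SVP in the gas phase. Its reaction energy is found as a reaction energy of 90.1 kcal/mol in electronic energy between the minima at the two ends of the path at ωB97M-V/def2-TZVP//B3LYP-D3(BJ)/def2-SVP in the gas phase. Against the level of the geometry, going from B3LYP-D3(BJ)/def2-SVP to ωB97M-V/def2-TZVP//B3LYP-D3(BJ)/def2-SVP, in electronic energy in the gas phase, raises the barrier, counted from the minimum at the reactant end of the path, by 3.0 kcal/mol.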